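The heavy atoms of the bonds to make and break all carry labels here: `[CH3:4][OH:3].C[C:5](C)=[N:7]c1cccc(C#N)c1>>[CH2:4]=[O:3].C[CH:5](C)[NH:7]c1cccc(C#N)c1`. The step drawn here, read from left to right, is an uncatalysed transfer of two hydrogens from an alcohol to an imine. Make H4-C5 and H3-N7; break H4-C4 and O3-H3. Those four bonds amount to two hydrogen shifts between the molecules: H4 passes from C4 to C5, H3 from O3 to N7. The alcohol is methanol, `[CH3:4][OH:3]`. C4 bears three hydrogens, H4 among them, and is singly bonded to O3, and O3 bears H3. The imine, `C[C:5](C)=[N:7]c1cccc(C#N)c1`, has C5 double-bonded to N7. C5 carries two methyl groups besides N7. N7 carries no hydrogen; its other substituent is a benzene ring, six-membered as drawn, with a cyano group meta to N7. Two bond orders change in the same step: C4-O3 rises to a double bond and C5-N7 drops to a single bond. The products are formaldehyde, `[CH2:4]=[O:3]`, where C4 keeps two hydrogens and O3 bears none, and a secondary amine, `C[CH:5](C)[NH:7]c1cccc(C#N)c1`, where C5 bears the former H4 and N7 bears the former H3. With H4 on it, C5 and its two methyl groups make up an isopropyl group on N7. The two methyl groups, the benzene ring and the cyano group take no part in the bond changes as drawn. No atom carries a formal charge on either side, and no third molecule appears in the drawing. Both barriers are electronic energies in the gas phase, counted from the separated molecules, on geometries from B3LYP-D3(BJ)/def2-SVP. This step's barrier is 31.3 kcal/mol at M06-2X/def2-TZVP and 31.0 kcal/mol at ωB97M-V/def2-TZVP: it moves by -0.3 kcal/mol. Among the 50 steps of its class computed alike the median move is -0.2 kcal/mol; between -0.7 kcal/mol and +0.2 kcal/mol lie eight of ten: this step lies inside that span. The class's median move, -0.2 kcal/mol, is small: what counts on a next step of this class computed alike is the allowance: the barrier at M06-2X/def2-TZVP with the median added came within 0.5 kcal/mol of the barrier at ωB97M-V/def2-TZVP in eight of ten or more of these steps. This step's own sum, 31.1 kcal/mol, misses its barrier at ωB97M-V/def2-TZVP by 0.1 kcal/mol: within the allowance; without the median added the miss is 0.3 kcal/mol; this step is one of the 50 steps counted.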